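`O=[C:9]=[CH:2]F.CCOC[CH:8]=[O:7]`

Two bonds have to be made: C2-C8 forms between the two carbons that the reaction joins, and C9-O7 forms between the central carbon of the ketene and the oxygen of the aldehyde. Two double bonds are given up in the same step: C2-C9 drops to a single bond, and C8-O7 drops to a single bond. No atom leaves, so every atom of both molecules turns up in the product.

The ketene is fluoroketene, `O=[C:9]=[CH:2]F`. C9 is its central carbon and holds the ketene oxygen. C2 is its end carbon and carries one hydrogen and one fluorine.

The aldehyde is ethoxyacetaldehyde, `CCOC[CH:8]=[O:7]`. C8 is its formyl carbon and O7 its formyl oxygen. C8 carries the formyl hydrogen and a methylene carbon, and that methylene carbon carries an ethoxy group through the ether oxygen. The ether oxygen therefore stands one carbon away from the reacting carbon, with the ethyl group at the end of the chain.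

The product is `CCOC[C@@H:8]1[O:7][C:9](=O)[C@H:2]1F`, a four-membered lactone. Going round its ring, the atoms run O7, C9, C2, C8 and back to O7. C9 is now the lactone carbonyl carbon and keeps the oxygen it brought from the ketene. O7, the formyl oxygen of the aldehyde, is now the ring oxygen. The fluorine stays on C2 beside its hydrogen, so C2 is the ring carbon next to the carbonyl. The ethoxymethyl chain stays on C8 beside the former formyl hydrogen, so C8 is the ring carbon bonded to the ring oxygen. The fluorine and the chain therefore stand on neighbouring ring carbons, and the ether oxygen lies outside the ring. As drawn, C2 and C8 are both stereocentres in the product.

As drawn, this reaction is a [2+2] cycloaddition of a ketene with a carbonyl compound to a beta-lactone; a card of that class is counted over 30 such reactions that we have computed ourselves, each with a path that joins its two ends; all of them pair a monosubstituted ketene with an aliphatic aldehyde, vary in the group on the ketene's end carbon and in the group on the methylene carbon beside the formyl group, and have a halogen and a group bound through O, N, S or Se as their varied groups. Energies are electronic energies at ωB97M-V/def2-TZVP//B3LYP-D3(BJ)/def2-SVP in the gas phase; a barrier counts from the separated molecules. The card's median barrier is 16.5 kcal/mol, and eight of ten of its barriers lie between 10.9 kcal/mol and 19.7 kcal/mol. Tried on its own members, each left out in turn, the median of the others misses the calculated barrier by 3.2 kcal/mol on the mean; 40% of these estimates lie within two kcal/mol. The card's estimate for this reaction, made without it, comes to 16.7 kcal/mol. Computed for this reaction itself, the barrier is 13.9 kcal/mol. Among the card's barriers this one lies inside the span that holds eight of ten. The estimate missed by 2.8 kcal/mol, too high; that is about as large as the card's mean error of 3.2 kcal/mol. At the saddle point, for C2-C8 the card's middle eight tenths run from 2.22 Å to 2.50 Å, the card's estimate is 2.35 Å, the calculated length 2.49 Å; for C9-O7 the card's middle eight tenths run from 1.63 Å to 1.90 Å, the card's estimate is 1.79 Å, the calculated length 1.72 Å. Judged by how far the bond changes have come, the transition state is early.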